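How high is the barrier of this step, and what does that number stand for?

Let us go slowly and start with the drawing: `C[C@H](c1ccoc1)[CH:1]=[O+:6][BH-:3](C)C>>C[C@H](c1ccoc1)[CH2:1][O:6][B:3](C)C`. On the left, C1 carries one hydrogen and a neighbouring carbon with a methyl group and a furan ring. C1 is doubly bonded to O6, which carries the formal positive charge and is bonded to B3. B3 carries the formal negative charge, two methyl groups and H3. On the right, the former H3 stands on C1, O6 links C1 to B3, and no formal charges remain. So H3-C1 forms, B3-H3 breaks, and C1-O6 drops to a single bond.

As drawn, from left to right, this step is a hydride shift from boron to carbon in the Lewis adduct of a borane and a carbonyl compound.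

Now picture what a forecaster made of these structures. The forecaster reasoned that the boron bound to O6 would make C1 very electrophilic. It thought the branch next to C1 would change the barrier only slightly. The forecaster mistakenly thought the two methyl groups would make boron a somewhat weaker hydride donor, though alkyl groups make a four-coordinate boron a stronger one. The forecaster judged that the favourable geometry and the activated carbon would still keep the barrier low. The forecaster expected the step to run strongly downhill. It reasoned that weak boron-hydrogen and carbon-oxygen pi bonds would be traded for strong carbon-hydrogen and boron-oxygen bonds. It also reasoned that the charge separation of the adduct would disappear.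

One convention comes ahead of the energies: energies are given in electronic energy at ωB97M-V/def2-TZVP//B3LYP-D3(BJ)/def2-SVP in the gas phase, unless something else is named, and a barrier is counted from the reactant at its lowest located minimum. For this hydride shift, the calculation finds a barrier of 12.0 kcal/mol in electronic energy above the reactant at its lowest located minimum at ωB97M-V/def2-TZVP//B3LYP-D3(BJ)/def2-SVP in the gas phase.

The blind forecast of 9.0 kcal/mol for the barrier in electronic energy above the reactant at its lowest located minimum at ωB97M-V/def2-TZVP//B3LYP-D3(BJ)/def2-SVP in the gas phase was 3.0 kcal/mol too low.

The same saddle point carries other numbers once the level of theory changes. The barrier in electronic energy above the reactant at its lowest located minimum in the gas phase, always with the saddle point and the minima on both sides as optimised at B3LYP-D3(BJ)/def2-SVP, comes to 12.8 kcal/mol at B3LYP-D3(BJ)/def2-SVP, 13.4 kcal/mol at B3LYP/6-31G(d), 12.2 kcal/mol at M06-2X/6-311+G(d,p), 12.0 kcal/mol at PBE0-D3(BJ)/def2-SVP and 12.0 kcal/mol at ωB97M-V/def2-TZVP.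

Each comparison can also be read as a shift. To begin with, set against B3LYP-D3(BJ)/def2-SVP, B3LYP/6-31G(d)//B3LYP-D3(BJ)/def2-SVP moves the barrier, counted from the reactant at its lowest located minimum, by 0.6 kcal/mol, which counts as about the same, both in electronic energy in the gas phase. Next, set against B3LYP-D3(BJ)/def2-SVP, M06-2X/6-311+G(d,p)//B3LYP-D3(BJ)/def2-SVP moves the barrier, counted from the reactant at its lowest located minimum, by 0.6 kcal/mol, which counts as about the same, both in electronic energy in the gas phase. Then, set against B3LYP-D3(BJ)/def2-SVP, PBE0-D3(BJ)/def2-SVP//B3LYP-D3(BJ)/def2-SVP moves the barrier, counted from the reactant at its lowest located minimum, by 0.8 kcal/mol, which counts as about the same, both in electronic energy in the gas phase.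

Now for where the step leads, the product `CB(C)OC[C@H](C)c1ccoc1`.

The step shows a reaction energy in electronic energy between the minima at the two ends of the path at ωB97M-V/def2-TZVP//B3LYP-D3(BJ)/def2-SVP in the gas phase that comes to -48.4 kcal/mol. The same path shows a reaction energy in electronic energy between the minima at the two ends of the path at B3LYP-D3(BJ)/def2-SVP in the gas phase that comes to -48.0 kcal/mol. The step also has a reaction energy in electronic energy between the separate, relaxed molecules of the two sides at ωB97M-V/def2-TZVP//B3LYP-D3(BJ)/def2-SVP in the gas phase that comes to -47.0 kcal/mol.

The blind forecast of -33.0 kcal/mol for the reaction energy in electronic energy between the separate, relaxed molecules of the two sides at ωB97M-V/def2-TZVP//B3LYP-D3(BJ)/def2-SVP in the gas phase was 14.0 kcal/mol too high.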